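Which barrier does the addition of `CCC/[C:5](C)=[S+:7]/[O-:9]` to `[CH:1]#[C:8]c1ccccn1` have, and what changes when the 2-pyridyl group on C8 gives way to the isopropyl group of `C#CC(C)C`?

In the first partner, C5 carries a methyl group and a propyl chain and is double-bonded to S7, and S7 bears O9. In the second partner, the triple bond joins C1, which carries a hydrogen, to C8, which carries the group that varies. That group sits directly on a reacting atom: C8 gains a new bond to C5, and C1 gains a new bond to O9. The C5-S7 bond drops to a single bond, the C1-C8 triple bond drops to a double bond, and the product is a ring of five atoms: C5, S7, O9, C1 and C8.

From these structures the forecaster reasoned that the 2-pyridyl group would withdraw electrons, lower the empty orbital of the triple bond and make C8 the more electrophilic carbon (this last point is mistaken, since an acceptor on C8 makes the far carbon, C1, the more electrophilic one). The isopropyl group was expected to do the opposite. It would also obstruct the approach of C5 to C8. The forecaster concluded that both effects would point the same way and that the 2-pyridyl member would have the lower barrier. The forecaster also guessed a size for the gap between the two barriers.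

Unless something else is named, an energy here is an electronic energy at ωB97M-V/def2-TZVP on geometries from B3LYP-D3(BJ)/def2-SVP in the gas phase, and a barrier is counted from the separated molecules. The blind forecast that the 2-pyridyl member would have the lower barrier holds: the barrier in electronic energy above the separated molecules at ωB97M-V/def2-TZVP//B3LYP-D3(BJ)/def2-SVP in the gas phase for the 2-pyridyl member, 20.8 kcal/mol, is lower than that for the isopropyl member, 26.1 kcal/mol. On the size of the gap, the blind forecast of 4.0 kcal/mol for the gap by which the 2-pyridyl member would lie below the other, both barriers taken in electronic energy above the separated molecules at ωB97M-V/def2-TZVP//B3LYP-D3(BJ)/def2-SVP in the gas phase, came out 1.3 kcal/mol too small, which counts as a hit. In the calculation, the barrier in electronic energy above the separated molecules at ωB97M-V/def2-TZVP//B3LYP-D3(BJ)/def2-SVP in the gas phase of the 2-pyridyl member lies 5.3 kcal/mol below that of the isopropyl member. At the geometry's own level, the barrier in electronic energy above the separated molecules at B3LYP-D3(BJ)/def2-SVP in the gas phase for the isopropyl member, 15.9 kcal/mol, is higher than that for the 2-pyridyl member, 9.0 kcal/mol.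

The reacting atoms form a ring of five atoms at each transition state, and the next question is how the bonds of that ring stand there. The charges are IAO charges and the bond orders are of Wiberg's kind, in the IAO basis, at B3LYP-D3(BJ)/def2-SVP. The transition state is early in both members. The two members are about the same in the mean share of their change in bond order that the two forming bonds have made and the charge on C8, all at the transition state.

How evenly do the two forming bonds change? The synchronicity at the transition state of the isopropyl member, 0.99, is larger than that at the transition state of the 2-pyridyl member, 0.77, and at the transition state of the isopropyl member, C5-C8 and O9-C1 are about equally far along.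

Where does each step end? The products are `CCC[C@]1(C)SOC=C1c1ccccn1` and `CCC[C@@]1(C)SOC=C1C(C)C`, and the reaction energy in electronic energy between the separate, relaxed molecules of the two sides at ωB97M-V/def2-TZVP//B3LYP-D3(BJ)/def2-SVP in the gas phase for the 2-pyridyl member, -50.8 kcal/mol, is lower than that for the isopropyl member, -45.3 kcal/mol.

Now the atoms that meet in the new bonds, with C5 as the partner of C8. The charge on C5 at the transition state of the 2-pyridyl member, -0.07 e, is more positive than that at the transition state of the isopropyl member, -0.10 e. At the other new bond, the charge on O9 at the transition state of the isopropyl member, -0.69 e, is more negative than that at the transition state of the 2-pyridyl member, -0.65 e. On its terminal carbon, the charge on C1 at the transition state of the isopropyl member, -0.14 e, is more negative than that at the transition state of the 2-pyridyl member, -0.08 e.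

Does the charge on C1 go along with the barrier?

In this pair the lower barrier in electronic energy above the separated molecules at ωB97M-V/def2-TZVP//B3LYP-D3(BJ)/def2-SVP in the gas phase goes with the less negative charge on C1 at the transition state.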